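What sits at the reacting atoms as drawn? On the left of `NO[C:8](=O)[C:9](=[O:7])[NH:3]N>>[O+:7]#[C-:9].NO[C:8](=O)[NH:3]N` two carbonyl carbons stand side by side. C8 bears its carbonyl oxygen and an aminooxy group, joined through oxygen. C9 bears O7 as its carbonyl oxygen and the nitrogen N3, and N3 carries one hydrogen and an amino group. In this step, as in every member of its class, a carbon-nitrogen bond forms, a carbon-carbon bond breaks, a carbon-nitrogen bond breaks and a carbon-oxygen double bond becomes a triple bond; the members are steps that start from one molecule, all from a public data set and recomputed here. The class takes in which changing bonds share an atom and leaves out all else in a structure; in size the members go up to 10 non-hydrogen atoms.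

Which atoms do the changing bonds join? The reactant `N[NH:3][C:9](=[O:7])[C:8](=O)ON` is one open chain of eight non-hydrogen atoms, with no ring as drawn, and it gives two products, `[C-:9]#[O+:7]` and `N[NH:3][C:8](=O)ON`. The C9-C8 bond, the link between the two carbonyl carbons, breaks. The N3-C9 bond breaks as well, and the N3-C8 bond forms. C9-O7 rises to a triple bond.

What is new in the products? C9 is bonded to O7 alone, as carbon monoxide, with a formal negative charge on C9 and a formal positive charge on O7. The other product has the new N3-C8 bond: C8 now bears N3 beside its carbonyl oxygen and aminooxy group.

What shape do the reacting atoms take at the saddle point? Three of the four labelled atoms form a ring there, and the other lies outside it.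

B3LYP-D3(BJ)/def2-SVP for energies, geometries and harmonic frequencies alike, an ideal gas at 298.15 K and 1 atm; in this class one molecule passes through the saddle point, and barriers count from the minimum at the reactant end of the path. A Gibbs free energy of activation adds to the electronic barrier the changes in zero-point energy, thermal enthalpy and, times minus the temperature, entropy. This step has an electronic barrier of 62.5 kcal/mol; in free energy it stands at 60.0 kcal/mol: a correction of -2.5 kcal/mol. -2.4 kcal/mol is the median correction over 61 of the class's steps, and -3.4 kcal/mol to -1.4 kcal/mol holds four in five of them; the step told here lies inside that range. With 2.4 kcal/mol taken off, the electronic barrier met the barrier in free energy within 1.0 kcal/mol in at least four of five counted steps; the same serves for a further step of the class. For this step the median correction gives 60.1 kcal/mol, the computed barrier 60.0 kcal/mol: a gap of 0.1 kcal/mol, inside the margin.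

How often such an estimate holds was counted on some computed cases of the class; for further cases it may hold less often.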